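Which bonds have to be made and broken in `C[C:9]#[N+:6][CH2-:7].COB(OC)[C:1]#[CH:3]>>COB(OC)[C:1]1=[CH:3][C:9](C)=[N:6][CH2:7]1`, and how high is the barrier to making them?

Two bonds have to be made, C9-C3 and C7-C1, and none is drawn as breaking outright. The step drawn here, read from left to right, is a 1,3-dipolar cycloaddition of a nitrile ylide to an alkyne.

The ylide is a chain of three atoms. C7 is a methylene end with a formal negative charge, N6 carries a formal positive charge, and C9, joined to N6 by a triple bond, bears a methyl group. The alkyne has a terminal carbon, C3, which bears one hydrogen and is joined by a triple bond to C1, and C1 bears a boron atom with two methoxy groups. The new bond C9-C3 joins the methyl-bearing carbon of the ylide to the hydrogen-bearing carbon of the alkyne, and the new bond C7-C1 joins the methylene end to the boron-bearing carbon. C9-N6 is drawn triple in the ylide and double in the product, and C3-C1 is drawn triple in the alkyne and double in the product. New in the product is a five-membered ring of C1, C3, C9, N6 and C7, with no formal charge on N6 or C7.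

Electronic energies in the gas phase, barriers from the complex of the two partners; both levels on geometries from B3LYP-D3(BJ)/def2-SVP. +0.6 kcal/mol: by so much this step's barrier moves from B3LYP-D3(BJ)/def2-SVP, 4.3 kcal/mol, to B3LYP-D3(BJ)/def2-TZVP, 4.9 kcal/mol. Among the 42 steps of its class computed alike the median move is +0.4 kcal/mol; between -0.2 kcal/mol and +0.6 kcal/mol lie eight of ten: this step lies at the upper edge of that span. In the median the class hardly moves, by +0.4 kcal/mol: what matters is the allowance; for a next step of this class computed alike, add the class's median to its barrier at B3LYP-D3(BJ)/def2-SVP and allow 0.6 kcal/mol either way for the barrier at B3LYP-D3(BJ)/def2-TZVP: it held in eight of ten or more of these steps. Left as it stands, this step's 4.3 kcal/mol at B3LYP-D3(BJ)/def2-SVP lies 0.6 kcal/mol from its barrier at B3LYP-D3(BJ)/def2-TZVP; once the median is added the distance is 0.2 kcal/mol (the sum: 4.7 kcal/mol): within the allowance. This step belongs to the 42 steps counted.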